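Two structures on the page: the forecaster thought of a reluctant furan ring. I write the step down before anything else: `C=C/C=C/[c:3]1o[cH:9][cH:5][cH:8]1.FC[CH:6]=[O:2]>>C=C/C=C/[C@@:3]12O[C@@H:9]([CH:5]=[CH:8]1)[O:2][C@@H:6]2CF`. I read it atom by atom. The ring oxygen joins C3 and C9. C3 carries the dienyl chain. C6 is the carbonyl carbon, O2 is its oxygen, and the fluoromethyl group stands on C6.

The step drawn here, read from left to right, is a hetero-Diels-Alder reaction of a diene with a heterodienophile. I fix the names now. Partner A is `C=C/C=C/[c:3]1[cH:8][cH:5][cH:9]o1`, which bears C3, C5, C8 and C9, and partner B is `[O:2]=[CH:6]CF`, which bears O2 and C6.

Two bonds form: C3-C6 and C9-O2. C6-O2 drops to a single bond. C3-C8 drops to a single bond. C5-C9 drops to a single bond. C8-C5 rises to a double bond. In the product the old ring oxygen still links C3 and C9. That much I can read off the drawing, and I commit to it.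

Now the forecaster's line of thought. The forecaster reasoned that the furan ring would resist giving up its stabilization. It argued that a strong, polarized carbon-oxygen double bond would make a poor two-atom partner. Bringing two molecules together should add an entropic cost. The forecaster judged that these costs would decide the free-energy barrier.

The lengths came from a second argument. The fluoromethyl group should make C6 more electrophilic. The forecaster assumed that the dienyl group would raise the electron density at C3, which is probably mistaken, as such a group tends to make the far carbon, C9, the more nucleophilic end of the furan. The forecaster reasoned that the polar attack of C3 on C6 would lead. The closure of C9-O2 should lag. C3-C6 should be the shorter distance at the transition state, and C9-O2 should remain stretched.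

The last argument concerned the look of the transition state. The forecaster expected the step to be uphill. It concluded that the transition state should resemble the product and would be late.

I turn to the calculation and start with the path. The path runs in one stage. The reacting atoms form a ring of six atoms on this exo path.

I take the carbon-carbon bond now. The product has C3-C6 at 1.59 Å at the product end of the path, and the saddle point has C3-C6 at 1.95 Å at the transition state. The forecast of 2.03 Å for C3-C6 came out 0.08 Å too long, which counts as a hit.

The carbon-oxygen bond comes next. The product has C9-O2 at 1.45 Å at the product end of the path, and the saddle point has C9-O2 at 1.88 Å at the transition state. The forecast of 2.38 Å for C9-O2 came out 0.50 Å too long.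

Lengths alone leave me short of a measure of progress, so I go to electron counts. Bond orders are Wiberg bond orders in the IAO basis and charges are IAO charges, at B3LYP-D3(BJ)/def2-SVP. The two forming bonds carry a C3-C6 bond order of 0.54 at the transition state and a C9-O2 bond order of 0.45. Around the old ring I find a C8-C5 bond order of 1.66, a C3-C8 bond order of 1.14 and a C5-C9 bond order of 1.20. The carbonyl bond stands at a C6-O2 bond order of 1.31.

How far along is the structure? C3-C6 has covered 59% of the way to its product bond order, and C9-O2 has covered 49% of the way to its product bond order. On average the two forming bonds stand at 54% of their change in bond order. The calculation also yields a synchronicity of 0.91 at the transition state. The blind forecast that the transition state would be late does not hold: the transition state is central.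

Charge is my next question. Partner A has given up 0.27 e of charge at the transition state, and partner B has taken up 0.27 e of charge at the transition state. I compare the reactant end of the path with the transition state for single atoms. At the oxygen I set a charge of -0.37 e on O2 at the reactant end of the path beside a charge of -0.47 e on O2 at the transition state. At the carbon it attacks I set a charge of 0.04 e on C9 at the reactant end of the path beside a charge of 0.20 e on C9 at the transition state.

That leaves the energies, and I need their convention. Unless something else is named, an energy here is a free energy (harmonic, 1 M) at ωB97M-V/def2-TZVP on geometries from B3LYP-D3(BJ)/def2-SVP in the gas phase and a barrier is counted from the separated molecules.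

What do the frontier orbitals offer? The gap from the HOMO of partner B to the LUMO of partner A at B3LYP-D3(BJ)/def2-SVP, 6.0 eV, is larger than the gap from the HOMO of partner A to the LUMO of partner B at B3LYP-D3(BJ)/def2-SVP, 4.2 eV.

Now the account of reshaping the partners. The 32.1 kcal/mol of electronic energy to distort partner A, the 19.8 kcal/mol of electronic energy to distort partner B and the electronic interaction energy of -28.1 kcal/mol between them add up to the barrier of 23.8 kcal/mol in electronic energy above the separated molecules at B3LYP-D3(BJ)/def2-SVP in the gas phase.

I write down the balance of the whole step. The two sides differ by an 18.1 kcal/mol reaction energy at ωB97M-V/def2-TZVP//B3LYP-D3(BJ)/def2-SVP in the gas phase, in free energy (harmonic, 1 M), between the separate, relaxed molecules of the two sides.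

One number remains, the height of the saddle point. For it I have a 37.7 kcal/mol barrier at ωB97M-V/def2-TZVP//B3LYP-D3(BJ)/def2-SVP in the gas phase, in free energy (harmonic, 1 M), above the separated molecules. The blind forecast of 32.0 kcal/mol for the barrier in free energy (harmonic, 1 M) above the separated molecules at ωB97M-V/def2-TZVP//B3LYP-D3(BJ)/def2-SVP in the gas phase came out 5.7 kcal/mol too low.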